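A: Take `C=C1[C@H:15]([O-:4])[C@H:7]([CH3:2])[N@H+:8]1C>>C=C([CH:15]([OH:4])[CH:7]=[CH2:2])[NH:8]C`. The reactant is a ring of four atoms, three carbons and one nitrogen. Its members are N8, C7, C15 and an unlabelled carbon that carries an exocyclic methylene group. N8 is the ring nitrogen; it has a positive formal charge and bears one hydrogen and a methyl group. C7 is the ring carbon next to N8, and it carries the methyl group whose carbon is C2. H2 is one of the three hydrogens on C2. C15 is the ring carbon between C7 and the methylene-bearing carbon. O4 is the oxygen on C15, outside the ring, with a negative formal charge.

B: N8 and O4 carry opposite formal charges inside one molecule, with C7 and C15 between them.

A: Yes, and the molecule is neutral overall. Now `C[n:12]1[c:11](N)[cH:10][c-:9][nH+:5]1>>C/[N:12]=[C:11](\N)[CH:10]=[C:9]=[NH:5]`. Its reactant is a ring of five atoms, three carbons and two nitrogens. Going round the ring, N12 is a nitrogen that carries a methyl group. C11 carries an amino group, and C10 carries one hydrogen. C9 carries no hydrogen and has a negative formal charge. N5 bears one hydrogen and a positive formal charge, and it is bonded to both C9 and N12.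

B: The charged atoms C9 and N5 are direct neighbours in the ring.

A: Back to the four-membered ring. One bond forms and two break. O4-H2 forms and C2-H2 breaks: H2 leaves the methyl carbon and ends on the oxygen, which turns the alkoxide into a hydroxyl group. N8-C7 breaks, and the ring opens there. C7-C2 rises to a double bond, so the former methyl group and its ring carbon become a vinyl group. The product is an open chain. C15 holds the hydroxyl group, the vinyl group made of C7 and C2, and the carbon with the methylene group. N8 stays on the methylene-bearing carbon, now a neutral nitrogen with its hydrogen and its methyl group. No formal charge remains.

B: Now the ring with N12 and N5, bond by bond.

A: One bond breaks and none forms. N12-N5 breaks, and the ring opens between the two nitrogens. Along the chain that is left, the drawn bonds shift. C11-N12 gains double-bond character, C11-C10 drops to a single bond, C10-C9 gains double-bond character and N5-C9 gains double-bond character. In the product N12 keeps its methyl group and is doubly bonded to C11, which keeps the amino group. C10 keeps its hydrogen. C9 stands between two cumulated double bonds, one to C10 and one to N5, and N5 keeps its hydrogen. Here too the formal charges are gone.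

B: Set the two drawings side by side, beginning with the hydrogen H2.

A: In the first reaction H2 changes its partner. In the second reaction every hydrogen stays on the atom that carried it. Other contrasts can be read off the drawings. The rings have four and five atoms. The negative charge sits on an oxygen outside the ring in one case and on a ring carbon in the other. The ring opens at a carbon-nitrogen bond in one case and at a nitrogen-nitrogen bond in the other. The likenesses: each reactant is a nitrogen-containing ring, neutral overall, with a positive nitrogen that bears a hydrogen and with one negatively charged atom. Each ring opens at a bond to the positive nitrogen, and each product is an uncharged open chain. Reading the lists of changing bonds, one or more of the bonds that form or break in the first reaction end at a hydrogen atom, in the second reaction none does; both start from one molecule and end as one. The level is ωB97M-V/def2-TZVP on geometries from B3LYP-D3(BJ)/def2-SVP in the gas phase throughout; each barrier is counted from the minimum at the reactant end of the path. Zero-point and thermal terms come from a frequency calculation at B3LYP-D3(BJ)/def2-SVP, at 298.15 K. The barrier of the first reaction, kind by kind, in kcal/mol: 18.6 (electronic energy), 16.2 (with zero-point energy), 15.6 (enthalpy), 16.7 (free energy, harmonic, 1 atm), 16.8 (free energy, low modes after Grimme, 1 M). The barrier of the second reaction, kind by kind, in kcal/mol: 14.0 (electronic energy), 12.1 (with zero-point energy), 12.1 (enthalpy), 12.2 (free energy, harmonic, 1 atm), 12.2 (free energy, low modes after Grimme, 1 M). Moving the standard state from 1 atm to 1 M leaves both free-energy barriers as they are: in each reaction one species goes in and one saddle point comes out. What is left of the last step once the standard state is set aside, about +0.1 in the first reaction and about -0.1 kcal/mol in the second, is the low modes' treatment after Grimme.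

B: Put the opening of the four-membered ring, with its transfer of H2, next to the other ring opening.

A: Setting the four-membered ring beside the five-membered one, the first reaction's barrier less the second's is +4.6 kcal/mol in electronic energy and +4.6 kcal/mol in free energy (low modes after Grimme, 1 M): the gap moves by no more than 1.0 kcal/mol.

B: H2 goes from the carbon C2 to the oxygen O4; look at other transfers of the kind.

A: Among hydrogen shifts from carbon to oxygen, -2.4 kcal/mol is the first reaction's zero-point step; the 345 reactions from one molecule, where a hydrogen goes from carbon to oxygen, have a median of -4.1, with the first tenth at -5.2 and the last at -2.9 kcal/mol: it lies above the last. For the five-membered ring, where the hydrogens keep their places, the second reaction's zero-point step, -1.9 kcal/mol, lies between the first and the last tenth of the 206 reactions from one molecule with no hydrogen among the atoms whose bonds form or break, whose changing bonds close a ring of five: median -2.5, first and last tenth -4.4 and -0.4 kcal/mol.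

B: Return to the bonds to hydrogen around C2 and O4.

A: Taking the two ring openings in turn, zero-point energy shifts the first reaction's barrier by -2.4 and the second's by -1.9 kcal/mol: the two steps are about the same. Count the bonds to hydrogen off the two reactant drawings: the first reaction has eleven modes above 2,500 cm-1 in the reactant and ten at the saddle point; the second has seven and seven; in both the first count equals the number of bonds to hydrogen atoms. In the reaction where C2-H2 breaks and O4-H2 forms, and in its partner, the modes above 2,500 cm-1 move the first reaction's barrier by -3.8 and the second's by -0.2 kcal/mol: the first reaction's part is the lower by 3.6 kcal/mol; all other modes together move the first's by +1.4 and the second's by -1.7 kcal/mol. Looking beyond our pair to others of its make, this pair's two zero-point steps are about the same; in 79 of 100 pairs of this kind the zero-point step is the lower where a hydrogen is among the atoms whose bonds form or break.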